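On seeing `c12[nH]ncc2c(cc(c1)[C:5]#[CH:1])[C@@H](O)Cc1ccccc1.c1(ccc(cc1)F)C[N:4]=[N+:2]=[N-:6]>>c1c2c([nH]n1)cc(cc2[C@H](Cc1ccccc1)O)-[c:5]1[n:6][n:2][n:4](Cc2ccc(F)cc2)[cH:1]1` the forecaster thought that the azide would need strong distortion and the alkyne moderate distortion before bonding paid back. In kind, the step is a cycloaddition of an azide to a terminal alkyne that gives the 1,4-triazole. The forecaster saw the structures, the changing bonds, the method and what was asked, and no number.

In the reactants C1 and C5 are joined by a triple bond. C1 bears the terminal hydrogen and C5 bears the fused ring system. In the azide N4 carries the fluorobenzyl group, N2 is the central nitrogen and N6 is the terminal one. C1-N4 and C5-N6 are the two bonds that form.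

The forecaster judged that the large overall exothermicity would not remove the cost of distortion. It reasoned that the aryl ring on C5 would conjugate with the developing bonds and slightly lower the barrier. A dispersion contact between the fluorobenzyl group and the fused ring system should also help a little. The forecaster expected no large polar acceleration, since it judged the alkyne not strongly electron-poor. From these points the forecaster inferred one figure for the barrier.

The forecaster pictured both new bonds forming in one cyclic transition state, with the azide bent at N2 and the alkyne bent at C1 and C5. It reasoned that the terminal nitrogen N6 would form the shorter bond, because N6 should carry the larger orbital coefficient and have no substituent to hinder it. It also reasoned that attack on the aryl-bearing carbon C5 would reduce this advantage somewhat. The substituted nitrogen N4 was thought to make the longer contact to C1. The forecaster thought that the unsubstituted C1 could approach N4 fairly easily. It concluded with one distance for each new bond.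

The source of coordinates and energies is a neural network potential named OrbMol v2. The potential was trained to match ωB97M-V with def2-TZVPD. Energies and geometries both carry a correction from a small network taught on like steps at the potential's target DFT level. For the energies, gas-phase electronic energy is meant, measured from the separate molecules. The step as a whole carries a reaction energy that comes to -77.6 kcal/mol, between the separated, relaxed molecules of the two sides. The calculation returns an 18.5 kcal/mol barrier for this step. The blind guess of 19.0 kcal/mol for the barrier was 0.5 kcal/mol too high. The barrier comes from a single initial conformer.

The geometry comes next. The charges and the Wiberg bond orders were taken from GFN2-xTB. The two new bonds show C1-N4 with a bond order of 0.28 at the saddle point and C5-N6 with a bond order of 0.23. The old multiple bonds appear as C1-C5 with a bond order of 2.54, N4-N2 with a bond order of 1.45 and N2-N6 with a bond order of 2.11. The triazole of the product has C1-N4 at 1.35 Å in the path's last minimum and C5-N6 at 1.36 Å in the path's last minimum.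

Back at the saddle point, the optimised structure has C1-N4 at 2.10 Å at the saddle. The guess of 2.20 Å for C1-N4 came out 0.10 Å too long. The other new bond appears as C5-N6 at 2.21 Å at the transition state. The guess of 2.05 Å for C5-N6 proved 0.16 Å too short.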